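What could the forecaster see, and what was hidden from it? It had the two drawn molecules, the bonds that change, the method and the question; it had no number from the calculation. The naming comes before anything else: partner A is `[CH2-:6]/[N+:3](C)=[CH:8]\[C:1](C)=[O:2]`, which bears C1, O2, N3, C6 and C8, and partner B is `[CH:4]#[C:5]C`, which bears C4 and C5. As drawn, N3 carries a formal positive charge and C6 a formal negative one. C6 is a plain methylene end, while C8 bears the acetyl group built on C1 and O2. In partner B, C4 is the terminal carbon of the triple bond and C5 bears a methyl group. The product `C[C:1](=[O:2])[C@@H:8]1[C:5](C)=[CH:4][CH2:6][N:3]1C` contains a five-membered ring. To reach it, C8-C5 forms and C6-C4 forms.

From these drawings alone the forecaster reasoned that the two ends of partner A differ sharply. It thought that C6 would hold the greater part of the negative charge and would act as the nucleophilic end, which is probably mistaken: the acetyl group draws that charge towards C8 and O2, and C8 is the likelier nucleophilic end. It reasoned that C8 would be tamed by conjugation with the acetyl group and would be encumbered by it as well. On the other molecule, the forecaster judged the terminal carbon to be open to approach and the methyl-bearing carbon to be less so. The forecaster concluded that the contact between C6 and C4 should be the tighter of the two at the saddle point, and that the contact between C8 and C5 should still be long there. For the height of the climb, the forecaster argued that an alkyne without an activating group and a dipole lowered in energy by its acetyl group should give a barrier of middling size. It reasoned that the shorter contact would still be some way from a single bond and that the longer one would only be starting, so the saddle point should lie on the reactant side of the path.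

What has to be known to test any of this? The geometry of the saddle point comes before the energies. How long is the contact at the substituted ends? The optimised structure has C8-C5 measuring 2.60 Å at the transition state, and the forecast of 2.50 Å for C8-C5 was 0.10 Å too short, which counts as a hit. For scale, the finished ring shows C8-C5 measuring 1.53 Å at the product end of the path. And the contact at the unsubstituted ends? Here the saddle point shows C6-C4 measuring 2.22 Å at the transition state. On this second distance, the forecast of 2.18 Å for C6-C4 was 0.04 Å too short, which counts as a hit. The same bond ends as C6-C4 measuring 1.50 Å at the product end of the path.

A distance does not say how much bonding there is, and that asks for a second kind of quantity, whose meaning must be fixed: by bond order is meant the Wiberg bond order in the IAO basis, by charge the IAO charge, at B3LYP-D3(BJ)/def2-SVP. By that count, C8-C5 stands at 18% of its change in bond order at the transition state, and C6-C4 stands at 31% of its change in bond order. What of the triple bond of partner B? The calculation finds a bond order of 2.56 for C5-C4. As for the course of the path, the path runs in one stage. Where on that path does the saddle point stand? On average the two forming bonds stand at 24% of their change in bond order at the transition state. The blind forecast that the transition state would be early holds: the transition state is early.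

What remains is energy, and an energy means nothing until its convention is named: energies are given in free energy (harmonic, 1 atm) at ωB97M-V/def2-TZVP//B3LYP-D3(BJ)/def2-SVP in the gas phase, unless something else is named, and a barrier is counted from the complex of the two partners. What lies at the far end of the path? Ring closure comes with a reaction energy in free energy (harmonic, 1 atm) between the minima at the two ends of the path at ωB97M-V/def2-TZVP//B3LYP-D3(BJ)/def2-SVP in the gas phase that comes to -54.2 kcal/mol. How high is the climb to the saddle point? In the calculation it comes out as a barrier of 16.8 kcal/mol in free energy (harmonic, 1 atm) above the complex of the two partners at ωB97M-V/def2-TZVP//B3LYP-D3(BJ)/def2-SVP in the gas phase. Set against that figure, the blind forecast of 17.0 kcal/mol for the barrier in free energy (harmonic, 1 atm) above the complex of the two partners at ωB97M-V/def2-TZVP//B3LYP-D3(BJ)/def2-SVP in the gas phase was 0.2 kcal/mol too high, which counts as a hit.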